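`CCC/[C:4](=[C:1](\C)[CH-:7][N+:8](C)=[CH2:6])[CH3:9]`

A: On the left, C9 is a methyl carbon on C4, and C4 also bears a propyl chain and a double bond to C1. C1 carries a methyl group and C7. C7 bears the formal minus charge and is joined to N8, which bears the formal plus charge, a methyl group and a double bond to the methylene carbon C6.

B: And on the right?

A: C9 has become a methylene end, double-bonded to C4, and C6 has become a methyl carbon on N8, with the formal charges gone. The step as drawn is `CCC/[C:4](=[C:1](\C)[CH-:7][N+:8](C)=[CH2:6])[CH3:9]>>CCC[C:4](/[C:1](C)=[CH:7]\[N:8](C)[CH3:6])=[CH2:9]`.

B: What moves?

A: One hydrogen, H9, goes from C9 to C6.

A: The step drawn here, read from left to right, is a [1,6] shift of hydrogen from a methyl group, cis to the dipole on the far carbon of the vinyl group, to the methylene end of a vinyl azomethine ylide, giving an N-methyl-1-aminodiene.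

B: Name the bonds.

A: H9-C6 forms and H9-C9 breaks. C9-C4 rises to a double bond, and C1-C7 rises to a double bond. C4-C1 drops to a single bond, and N8-C6 drops to a single bond.

B: The atoms on the chain between the two ends of the shift are C4, C1, C7 and N8?

A: Yes, those four.

B: Let us walk the path. Which energies and bond orders do we use?

A: Throughout, energies are given in electronic energy at B3LYP-D3(BJ)/def2-SVP in the gas phase and a barrier is counted from the minimum at the reactant end of the path, unless something else is named. Bond orders are Wiberg bond orders in the IAO basis and charges are IAO charges.

B: Where is H9 between C9 and C6 near the start of the stretch?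

A: For H9, the point at 1% of the stretch of the path in which the bonds change has an electronic energy at B3LYP-D3(BJ)/def2-SVP in the gas phase of 1.0 kcal/mol above the minimum at the reactant end of the path, with 1.99 Å for H9-C6 (bond order 0.09), 1.13 Å for H9-C9 (0.85).

B: Where does the transition state lie?

A: The transition state lies at 45% of the stretch of the path in which the bonds change.

B: How high is it?

A: The calculation finds a barrier that comes to 3.3 kcal/mol in electronic energy above the minimum at the reactant end of the path at B3LYP-D3(BJ)/def2-SVP in the gas phase. The same saddle point carries a barrier that comes to 6.7 kcal/mol in electronic energy above the minimum at the reactant end of the path at ωB97M-V/def2-TZVP//B3LYP-D3(BJ)/def2-SVP in the gas phase.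

B: Is that transition state early or late?

A: Early or late is judged here by the bond orders: on average the two forming and breaking bonds have come 33% of their way at the transition state (early under 40%, late over 60%), which makes it early; the place on the way, in per cent of the stretch, is a second measure.

B: What about H9 between C9 and C6 at a point beyond the transition state?

A: Take those atoms again: the point at 75% of the stretch of the path in which the bonds change has an electronic energy at B3LYP-D3(BJ)/def2-SVP in the gas phase of 10.0 kcal/mol below the minimum at the reactant end of the path, with 1.13 Å for H9-C6 (bond order 0.81), 1.72 Å for H9-C9 (0.13). At 75% of that stretch the path is not yet at its end: the energy there lies 13.1 kcal/mol above the minimum at the product end of the path. The step carries a reaction energy of -23.1 kcal/mol in electronic energy between the minima at the two ends of the path at B3LYP-D3(BJ)/def2-SVP in the gas phase.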